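How does the step `C[CH2:1][OH:8].Cc1ccc([N:2]=[CH2:7])cc1>>C[CH:1]=[O:8].Cc1ccc([NH:2][CH3:7])cc1` run from left to right, and how high is its barrier?

C1 bears a methyl group and H1, and it is bonded to O8, which bears H8. In the other partner, C7 is a methylene end doubly bonded to N2, and N2 bears a benzene ring with a methyl group on the opposite ring carbon. The step drawn here, read from left to right, is an uncatalysed transfer of two hydrogens from an alcohol to an imine. As drawn, H1-C7 and H8-N2 form, and H1-C1 and O8-H8 break. C1-O8 rises to a double bond and C7-N2 drops to a single bond.

The forecaster reasoned that H8 could shift toward the lone pair on N2 at small cost. It reasoned that H1 would have to move as a hydride from C1 to C7, and that this motion would wait until O8 had begun to give up H8. From the structures one would expect O8-H8 to change before H1-C7. The forecaster expected a path in one stage, with a single transition state and no intermediate. The forecaster reasoned that ethanol would be a modest reductant, that C7 would be only mildly electrophilic and that the aryl group would make N2 a weaker proton acceptor; it judged the barrier from these points. The forecaster concluded that the transition state would be central, since H1 would still be in transit when H8 had mostly arrived.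

Before the path is followed, energies are given in electronic energy at B3LYP-D3(BJ)/def2-SVP in the gas phase and a barrier is counted from the complex of the two partners, unless something else is named. By bond order is meant the Wiberg bond order in the IAO basis, by charge the IAO charge.

H1-C7 and H8-N2 are the bonds to look at on the climb. 7% into the stretch of the path in which the bonds change, the electronic energy at B3LYP-D3(BJ)/def2-SVP in the gas phase stands at 11.9 kcal/mol above the complex of the two partners; H1-C7 is 1.88 Å long (bond order 0.06), H8-N2 is 1.64 Å long (0.15), H1-C1 is 1.11 Å long (0.89), O8-H8 is 0.99 Å long (0.73).

Where does the transition state lie? The transition state is reached at 52% of the stretch of the path in which the bonds change. The blind forecast that the transition state would be central holds: judged by how far the bond changes have come at the transition state, 49% on average (under 40% early, over 60% late), the transition state is central; the per cent of the stretch says where it lies on the way, which is another measure.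

Do H1-C7, H8-N2, H1-C1 and O8-H8 change together or one after the other? O8-H8 reaches half of its change at 48% of the stretch of the path in which the bonds change, and H1-C7 reaches half of its change at 59% of that stretch. The blind forecast that O8-H8 would change before H1-C7 along the path has the numbers leaning in its favour: they put O8-H8 ahead, though not by enough on every measure for a firm call. As to the shape of the path, the forecast that the path would run in one stage holds: along the path the bonds change in one stage.

Next, H1-C1 and O8-H8 are the bonds to look at. 96% into the stretch of the path in which the bonds change, the electronic energy at B3LYP-D3(BJ)/def2-SVP in the gas phase stands at 5.4 kcal/mol above the complex of the two partners; H1-C7 is 1.12 Å long (bond order 0.87), H8-N2 is 1.02 Å long (0.83), H1-C1 is 1.85 Å long (0.07), O8-H8 is 1.70 Å long (0.07). From the point at 96% of that stretch the energy has 16.5 kcal/mol yet to fall to the minimum at the product end of the path. Next comes a -11.1 kcal/mol reaction energy between the minima at the two ends of the path, in electronic energy at B3LYP-D3(BJ)/def2-SVP in the gas phase.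

How high is the barrier? The calculation gives a barrier that comes to 34.4 kcal/mol above the complex of the two partners, in electronic energy at ωB97M-V/def2-TZVP//B3LYP-D3(BJ)/def2-SVP in the gas phase. Alongside it stands a barrier that comes to 28.2 kcal/mol above the complex of the two partners, in electronic energy at B3LYP-D3(BJ)/def2-SVP in the gas phase. The blind forecast of 33.0 kcal/mol for the barrier in electronic energy above the complex of the two partners at B3LYP-D3(BJ)/def2-SVP in the gas phase was 4.8 kcal/mol too high.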